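In `Fc1c(F)c(F)c([C@@H:2]2[CH:9]=[C:6](C(F)(F)F)[O:4]2)c(F)c1F>>Fc1c(F)c(F)c(/[CH:2]=[CH:9]/[C:6](C(F)(F)F)=[O:4])c(F)c1F` the one bond that has to be broken is O4-C2, and this opens the four-membered ring; C6-C9 drops to a single bond, O4-C6 rises to a double bond, and C9-C2 rises to a double bond. No new bond has to be made between atoms that are not already joined. The reactant ring consists of C2, C9, C6 and O4, with O4 as its only heteroatom, linking C2 and C6. C2 is the one saturated ring atom and a stereocentre: it carries a hydrogen and a benzene ring whose five remaining positions all bear fluorine. C9, its neighbour in the ring, carries a single hydrogen. C6, the other end of the ring double bond, carries a trifluoromethyl group and is bonded to O4. The product is an open-chain ketone in which O4 is the carbonyl oxygen on C6. C2 is no longer a stereocentre: C2 and C9 each bear one hydrogen across the new double bond, which is drawn in the (E) form, with the fluorinated ring on C2 and the ketone carbon C6 on C9 lying on opposite sides.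

For this reaction's class there is a card (the numbers of one class's reactions, counted together), made from 54 reactions that we computed ourselves; as drawn, each is a four-electron ring opening of a 2H-oxete; they all start from a 2H-oxete with a group at position 2, the saturated carbon, a 3-methyl or 4-methyl-2H-oxete with a group at position 2, a 2-methyl-2H-oxete with a group at position 3 or 4, or a 2H-oxete with a trifluoromethyl group at position 4 and a group at position 2; where a reaction has more than one path, the card counts the one that forms the new stereogenic double bond in the (E) form. Measured from the minimum at the reactant end of the path, every barrier here is an electronic energy at ωB97M-V/def2-TZVP//B3LYP-D3(BJ)/def2-SVP in the gas phase. On the card the middle eight tenths of the barriers run from 15.2 kcal/mol to 27.5 kcal/mol, around a median of 21.2 kcal/mol. The card checks itself: one member is left out and estimated by the median of the rest, and so each in turn; the mean miss is 3.9 kcal/mol, and for 31% of the members the estimate comes within two kcal/mol. Left out in its turn, this reaction is given 21.1 kcal/mol. Computed, this reaction's barrier comes to 21.5 kcal/mol. This barrier lies inside the span in which eight of ten of the card's barriers lie. The estimate missed by 0.4 kcal/mol, too low; that is smaller than the card's mean error of 3.9 kcal/mol. At the saddle point, O4-C2 spans 1.96 Å to 2.01 Å over the card's middle eight tenths, is estimated at 1.98 Å and calculated at 1.96 Å.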